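`CC(C)(C)/[CH:7]=[CH:2]\[CH2:8][N:9]=[N+:6]=[N-:1]>>CC(C)(C)[C@H:7]([CH:2]=[CH2:8])[N:1]=[N+:6]=[N-:9]`

`COC(=O)c1ccc(/[CH:7]=[CH:2]\[CH2:8][N:9]=[N+:6]=[N-:1])cc1>>COC(=O)c1ccc([C@H:7]([CH:2]=[CH2:8])[N:1]=[N+:6]=[N-:9])cc1`

Each of the two reactions drawn here, read from left to right, is a [3,3]-sigmatropic shift of an allylic azide (Winstein rearrangement).

Same in both: a chain of three carbons, C7, C2 and C8, with a cis double bond between C7 and C2 and a single bond between C2 and C8. C8 is a methylene carbon and carries the azide. The azide is a chain of three nitrogens: N9 is bonded to C8, N6 sits in the middle with the formal plus charge, and N1 is the end atom with the formal minus charge.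

The bond changes are the same for both reactions. N1-C7 forms and N9-C8 breaks. C2-C7 drops to a single bond and C8-C2 rises to a double bond.

The one change is the group on C7, the carbon where the new bond to nitrogen forms. The tert-butyl member has a tert-butyl group there, bonded through its quaternary carbon. The 4-(methoxycarbonyl)phenyl member has a benzene ring there, bonded through a ring carbon, and the methyl ester sits on the ring carbon opposite that one. In both members, then, the changed group is bonded directly to a reacting atom.

Each product ends in a vinyl group, with C8 as its methylene end and C2 next to it. C7 is now a saturated carbon carrying one hydrogen, the changed group, C2 and the azide. That azide is attached through N1, and N9 is its free end.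

Either member's barrier starts from the reactant at its lowest located minimum; one set of geometries, from B3LYP-D3(BJ)/def2-SVP, serves both kinds of energy, and the harmonic frequencies come from there too; every barrier below is computed at B3LYP-D3(BJ)/def2-SVP in the gas phase; no lower barrier is named where the two lie within 1.0 kcal/mol; the free energies are for 298.15 K, each molecule taken as an ideal gas at 1 atm.

In electronic energy the barrier is 24.3 kcal/mol for the tert-butyl member and 26.6 kcal/mol for the 4-(methoxycarbonyl)phenyl member; the tert-butyl member's is the lower by 2.3 kcal/mol.

The tert-butyl member comes to a barrier of 24.2 kcal/mol in free energy, the 4-(methoxycarbonyl)phenyl member to one of 26.2 kcal/mol; the gap is 2.0 kcal/mol, and the lower barrier is the tert-butyl member's.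

With the change of the kind of energy the tert-butyl member's barrier moves by -0.1 kcal/mol and the 4-(methoxycarbonyl)phenyl member's by -0.4 kcal/mol; with its sign, as the 4-(methoxycarbonyl)phenyl member's barrier less the tert-butyl member's, the gap reads +2.3 kcal/mol and then +2.0 kcal/mol: a move of 0.3 kcal/mol.

For the 106 pairs counted in this class, which 82 reactions make up, a barrier's move has a median size of 0.1 kcal/mol, a gap's move one of 0.3 kcal/mol, and eight of ten gaps move by no more than 0.6 kcal/mol; where the gap is called in electronic energy, in 92 pairs, the order holds in free energy in 87, turns in none and is too close to call in 5; this pair is among those counted.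

Where a further pair of the class comes in, the gap in free energy is estimated as the gap in electronic energy, plus or minus 0.6 kcal/mol in eight cases of ten; a barrier by itself moves by 0.1 kcal/mol in the median, no further than a gap (0.3 kcal/mol); these numbers leave aside how near the harmonic treatment comes to the truth.

This pair's own move of the gap, 0.3 kcal/mol, lies within the 0.6 kcal/mol that covers eight cases of ten; and the order stands: the lower barrier is the tert-butyl member's in electronic energy and in free energy.

How often such an estimate holds was counted on some computed cases of the class; for further cases it may hold less often.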